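Let us put the step on the board, `Clc1ccc([C:7]#[N+:8][S-:1])cc1.CC[C:5]#[CH:9]>>CC[c:5]1[s:1][n:8][c:7](-c2ccc(Cl)cc2)[cH:9]1`, and name the bonds. C7-C9 is a new bond, joining the carbon that bears the chlorophenyl group to the terminal alkyne carbon. S1-C5 is a new bond too, joining the sulfur to the alkyne carbon that bears the ethyl group. No bond breaks outright. C7-N8 and C9-C5 are drawn as triple bonds on the left and stand as ring bonds on the right. The product carries a five-membered ring of one sulfur, one nitrogen and three carbons.

As drawn, from left to right, this step is a 1,3-dipolar cycloaddition of a nitrile sulfide to an alkyne.

We work from one set of geometries. The saddle point and the minima on both sides are optimised at B3LYP-D3(BJ)/def2-SVP, and every other level we name is a single point on those geometries. What is open? How high does the saddle point stand over the two separated molecules? What does that number become when we keep the structures and change the level? And what reaction energy does each level give?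

Let us fix our convention now. The level is B3LYP-D3(BJ)/def2-SVP in the gas phase and the energies are given in electronic energy, unless something else is named; a barrier is counted from the separated molecules. We begin where the structures were optimised, and the calculation gives a barrier of 7.2 kcal/mol in electronic energy above the separated molecules at B3LYP-D3(BJ)/def2-SVP in the gas phase.

Now we leave the structures alone and take the single points, one functional after another and, within a functional, one basis set after another. The opening single point yields a barrier of 12.1 kcal/mol in electronic energy above the separated molecules at M06-2X/6-311+G(d,p)//B3LYP-D3(BJ)/def2-SVP in the gas phase. Next on the board we write a barrier of 12.9 kcal/mol in electronic energy above the separated molecules at M06-2X/def2-TZVP//B3LYP-D3(BJ)/def2-SVP in the gas phase. We turn to the following functional and note a barrier of 6.7 kcal/mol in electronic energy above the separated molecules at PBE0-D3(BJ)/def2-SVP//B3LYP-D3(BJ)/def2-SVP in the gas phase. Its other basis set brings a barrier of 8.6 kcal/mol in electronic energy above the separated molecules at PBE0-D3(BJ)/def2-TZVP//B3LYP-D3(BJ)/def2-SVP in the gas phase. The remaining level carries a barrier of 13.2 kcal/mol in electronic energy above the separated molecules at ωB97X-D/def2-TZVP//B3LYP-D3(BJ)/def2-SVP in the gas phase.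

Now we look at the two ends of the step, in the same order. We start from the optimised structures with a -80.6 kcal/mol reaction energy in electronic energy between the separate, relaxed molecules of the two sides at B3LYP-D3(BJ)/def2-SVP in the gas phase. The opening single point yields a -79.0 kcal/mol reaction energy in electronic energy between the separate, relaxed molecules of the two sides at M06-2X/6-311+G(d,p)//B3LYP-D3(BJ)/def2-SVP in the gas phase. Beside it we write a -79.9 kcal/mol reaction energy in electronic energy between the separate, relaxed molecules of the two sides at M06-2X/def2-TZVP//B3LYP-D3(BJ)/def2-SVP in the gas phase. The following functional brings a -91.2 kcal/mol reaction energy in electronic energy between the separate, relaxed molecules of the two sides at PBE0-D3(BJ)/def2-SVP//B3LYP-D3(BJ)/def2-SVP in the gas phase. Its other basis set gives a -89.8 kcal/mol reaction energy in electronic energy between the separate, relaxed molecules of the two sides at PBE0-D3(BJ)/def2-TZVP//B3LYP-D3(BJ)/def2-SVP in the gas phase. The remaining level carries a -84.6 kcal/mol reaction energy in electronic energy between the separate, relaxed molecules of the two sides at ωB97X-D/def2-TZVP//B3LYP-D3(BJ)/def2-SVP in the gas phase.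

We return to the barrier and set each single point beside the geometry's own level, again in the same order. For the opening entry, set against B3LYP-D3(BJ)/def2-SVP, M06-2X/6-311+G(d,p)//B3LYP-D3(BJ)/def2-SVP raises the barrier, counted from the separated molecules, by 4.9 kcal/mol, both in electronic energy in the gas phase. On the next line of the board, set against B3LYP-D3(BJ)/def2-SVP, M06-2X/def2-TZVP//B3LYP-D3(BJ)/def2-SVP raises the barrier, counted from the separated molecules, by 5.7 kcal/mol, both in electronic energy in the gas phase. Turning to the following functional, set against B3LYP-D3(BJ)/def2-SVP, PBE0-D3(BJ)/def2-SVP//B3LYP-D3(BJ)/def2-SVP moves the barrier, counted from the separated molecules, by 0.5 kcal/mol, which counts as about the same, both in electronic energy in the gas phase. With its other basis set, set against B3LYP-D3(BJ)/def2-SVP, PBE0-D3(BJ)/def2-TZVP//B3LYP-D3(BJ)/def2-SVP raises the barrier, counted from the separated molecules, by 1.4 kcal/mol, both in electronic energy in the gas phase. And for the remaining entry, set against B3LYP-D3(BJ)/def2-SVP, ωB97X-D/def2-TZVP//B3LYP-D3(BJ)/def2-SVP raises the barrier, counted from the separated molecules, by 6.0 kcal/mol, both in electronic energy in the gas phase.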